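`[Ni:4](<-[C:2]1N(c2c(C(C)C)cccc2C(C)C)C=CN1c1c(C(C)C)cccc1C(C)C)([CH2:3][CH2:6]c1c(Br)[nH]c(/C=C/C(c2ccccc2)=O)c1)[Cl:1]`

The organic partner is a pyrrole ring that carries a bromine on a carbon beside its nitrogen, a phenyl enone chain on the carbon at the other side of that nitrogen, and an ethyl arm on the carbon next to the one with the bromine. That arm sits on Ni4 through its end carbon, C3, and the next carbon along, C6, holds the pyrrole ring and the named hydrogen H6. Here is the whole step, start to end: `[Ni:4](<-[C:2]1N(c2c(C(C)C)cccc2C(C)C)C=CN1c1c(C(C)C)cccc1C(C)C)([CH2:3][CH2:6]c1c(Br)[nH]c(/C=C/C(c2ccccc2)=O)c1)[Cl:1]>>[NiH:4]<-1(<-[CH:6](=[CH2:3]1)c1cc([nH]c1Br)/C=C/C(c1ccccc1)=O)([Cl:1])<-[C:2]1N(c2c(cccc2C(C)C)C(C)C)C=CN1c1c(C(C)C)cccc1C(C)C`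

The step is the loss of a beta hydrogen from a nickel alkyl to the metal. Reading the metal first, in the starting complex Ni4 holds a bis(diisopropylphenyl) imidazolylidene carbene and chloride. Both groups stay on the metal through the whole drawing, and the aryl rings on the carbene nitrogens and the pyrrole with its enone chain come through the step untouched. A neural network potential named OrbMol v2 provided both energies and geometries. Arrows in the drawing mark ligand atoms that lend electrons to the metal, and arrows from neighbouring carbons stand for one side-on hold. That notation matters for the end form, where C3 and C6 sit on Ni4 as a pair.

Now the atoms that move. By the drawing, Ni4-H6 forms while C6-H6 breaks; C6 joins Ni4 as part of the bound alkene. It is not drawn, but at the start H6 and C6 are already held by Ni4, an agostic contact. On Ni4, C3 lies opposite C2 at the start and the former H6 opposite Cl1 at the end, and no rearranged form was calculated.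

That leaves some open questions for the three points. How far has H6 moved onto Ni4 at the top of the barrier, and how tightly is it held to C6 at the start? Does C3-C6 already look like an alkene at the transition state? Do Ni4-C3, the carbene contact Ni4-C2 and the chloride contact Ni4-Cl1 respond to the move, and does the angle at nickel hold its shape? And what does all of this cost in energy, with the end form lying above or below the start?

Take the hydrogen first. Ni4-H6 goes from 1.62 Å through 1.45 Å at the top of the barrier to 1.44 Å. C6-H6 is 1.22 Å in the starting form. No length is given for C6-H6 in the transition structure, where the method is less certain.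

Next, the carbon frame. Ni4-C6 is 2.12 Å in the starting form. Ni4-C3 runs from 1.88 Å in the starting form to 1.99 Å at the top of the barrier. C3-C6 is 1.48 Å in the starting form, 1.40 Å at the top of the barrier and 1.36 Å in the final form.

Then the groups that stay on the metal. At the top of the barrier Ni4-C2 reads 1.90 Å; it is 1.95 Å in the starting form and 1.86 Å in the final form. In the starting form Ni4-Cl1 is 2.18 Å, at the top of the barrier 2.23 Å, in the final form 2.27 Å. The angle C3-Ni4-Cl1 reads 93° at the top of the barrier, against 97° in the starting form and 90° in the final form.

Now the energies. OrbMol v2 aims to copy ωB97M-V/def2-TZVPD; a small network trained at that level on similar steps corrected the electronic energies. All three points were computed with paired spins, as a singlet. Barriers count from the starting form, as gas-phase electronic energy. Going forward, the step takes a climb of 3.1 kcal/mol to the saddle point. The path started from one starting conformer. The end minus the start comes to 0.2 kcal/mol, and the two count as level. In one direction, forward or back, the barrier is near the method's error. The electronic energies include no zero-point energy, and a hydrogen moves in this step.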